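Two bonds have to be made in `COC(=O)[c:10]1[n:4][n:1][cH:8][n:6][n:9]1.CC[C:5]#[CH:2]>>CC[C:5]1=[CH:2][C@@H:8]2[N:1]=[N:4][C@@:10]1(C(=O)OC)[N:9]=[N:6]2`, C10-C5 and C8-C2, and no link between two atoms is broken.

The step drawn here, read from left to right, is a Diels-Alder reaction of an azine with an alkyne.

What are the two molecules? The azine `COC(=O)[c:10]1[n:4][n:1][cH:8][n:6][n:9]1` is a six-membered ring, and going round it you meet C10, N4, N1, C8, N6 and N9. C10 carries the methyl ester group and C8 carries a hydrogen. The alkyne `[CH:2]#[C:5]CC` has its triple bond between C5 and C2, with the ethyl group on C5 and a hydrogen on the terminal carbon C2.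

Which end goes where? The ester-bearing C10 bonds to the ethyl-bearing C5, and C8 bonds to C2. C5-C2 drops to a double bond. And the ring of the azine? In the product, C10-N4, C10-N9, N1-C8 and N6-C8 are drawn as single bonds, N4-N1 and N9-N6 as double bonds.

What is new in the product? It is a bicyclic cage: C8 and C10 are its bridgeheads, joined by three bridges of two atoms each. C10 now bears the ester group, C5, N4 and N9, and C8 bears its hydrogen, C2, N1 and N6.

The two barriers told here count from the separated molecules; in this class two molecules meet at the saddle point; all at B3LYP-D3(BJ)/def2-SVP, geometries and harmonic frequencies too, as ideal gases at 298.15 K and 1 atm each. To the electronic barrier are added the changes in zero-point energy and thermal enthalpy and the entropy term, which is minus the temperature times the change in entropy. This step's correction, +14.9 kcal/mol, is the barrier in free energy, 24.0 kcal/mol, less the electronic barrier, 9.1 kcal/mol. The entropy term alone comes to +14.4 kcal/mol: at the saddle point two molecules move as one unit, and free motion has turned into vibration. A median correction of +14.5 kcal/mol comes from 182 counted steps of the class; the range +12.5 kcal/mol to +16.4 kcal/mol covers four of five; the step told here lies inside that range. Expect a further step's barrier in free energy to be its electronic barrier plus 14.5 kcal/mol, with a margin of 2.0 kcal/mol, as in at least four of five counted steps of the class. Here: 23.6 kcal/mol by the sum, 24.0 kcal/mol by the calculation: 0.4 kcal/mol apart, inside the margin.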